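`C/[N+:3]([CH2-:1])=[CH:4]/[C:9](C)=O.CS[C:2]#[C:8]C`

The bonds that have to be made are C4-C2 and C1-C8, and the reaction as drawn shows both: `C/[N+:3]([CH2-:1])=[CH:4]/[C:9](C)=O.CS[C:2]#[C:8]C>>CS[C:2]1=[C:8](C)[CH2:1][N:3](C)[C@@H:4]1[C:9](C)=O`. No bond is drawn as breaking outright; C2-C8, a triple bond on the left, stands as a double bond on the right, and N3-C4 goes from a double to a single bond. On the left of the arrow, C1 is a methylene carbon with the formal negative charge, joined to N3. N3 bears a methyl group and the formal positive charge, and it is doubly bonded to C4. C4 carries one hydrogen and an acetyl group, whose carbonyl carbon is C9. In the other partner, C2 bears a methylthio group and C8 a methyl group.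

The product `CS[C:2]1=[C:8](C)[CH2:1][N:3](C)[C@@H:4]1[C:9](C)=O` contains a five-membered ring. Its ring atoms are C1, N3, C4, C2 and C8, with the methylthio group on C2, the methyl group on C8 and the acetyl group on C4. N3 keeps its methyl group and is drawn neutral there, and C4 is drawn as a stereocentre with one defined configuration. C2-C8 is the double bond inside that ring.

As drawn, from left to right, this step is a 1,3-dipolar cycloaddition of an azomethine ylide to an alkyne.

The drawing pairs the ends of the chain C1, N3, C4 with the two carbons of the triple bond: C4 with C2, and C1 with C8. Throughout, the setting, unless another is named: electronic energy, B3LYP-D3(BJ)/def2-SVP, the gas phase, with a barrier measured from the complex of the two partners. In what follows, the charges are IAO charges and the bond orders are of Wiberg's kind, in the IAO basis.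

Take the pairs C4-C2 and C1-C8: 2% into the stretch of the path in which the bonds change, the electronic energy at B3LYP-D3(BJ)/def2-SVP in the gas phase stands at 7.3 kcal/mol above the complex of the two partners; C4-C2 is 2.83 Å long (bond order 0.05), C1-C8 is 2.70 Å long (0.07).

Where does the transition state lie? The transition state comes at 30% of the stretch of the path in which the bonds change. How high is it? The calculation finds a barrier that comes to 11.4 kcal/mol in electronic energy above the complex of the two partners at B3LYP-D3(BJ)/def2-SVP in the gas phase. Beside it stands a barrier that comes to 12.8 kcal/mol in electronic energy above the complex of the two partners at ωB97M-V/def2-TZVP//B3LYP-D3(BJ)/def2-SVP in the gas phase. Its shape is s-cis, with the oxygen of the non-reacting carbonyl group on C4 on the same side of its bond to C4 as the double bond to N3.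

Is the transition state early or late? Early or late is judged here by the bond orders: on average the two forming bonds have come 23% of their way at the transition state (early under 40%, late over 60%), which makes it early; the place on the way, in per cent of the stretch, is a second measure. The path runs in one stage.

Attention returns to C4-C2 and C1-C8: 74% into the stretch of the path in which the bonds change, the electronic energy at B3LYP-D3(BJ)/def2-SVP in the gas phase stands at 16.7 kcal/mol below the complex of the two partners; C4-C2 is 2.07 Å long (bond order 0.65), C1-C8 is 1.59 Å long (0.92). The point at 74% of that stretch is not the path's end: its energy stands 38.8 kcal/mol above the minimum at the product end of the path. The step has a -55.5 kcal/mol reaction energy in electronic energy between the minima at the two ends of the path at B3LYP-D3(BJ)/def2-SVP in the gas phase.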